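`COC(=O)[c:8]1[n:6][n:9][n:2](-c2ccc(Br)cc2)[n:5]1`

A methyl ester group sits on C8 and a para-bromophenyl group on N2 in `COC(=O)[c:8]1[n:6][n:9][n:2](-c2ccc(Br)cc2)[n:5]1>>COC(=O)[C:8]#[N+:5][N-:2]c1ccc(Br)cc1.[N:6]#[N:9]`. The step drawn here, read from left to right, is a loss of dinitrogen from a 2-substituted tetrazole to a nitrile imine.

What closes the ring of the reactant? Five atoms do, one carbon and four nitrogens, joined in the sequence C8, N6, N9, N2, N5 and back to C8. The ester group is bound to C8 through its carbonyl carbon. Bromine stands para to the bond from the phenyl ring to N2. N5 carries no substituent, and neither do N6 and N9.

Which bonds break? Two do, C8-N6 and N2-N9. Each of them ties one end of the N6 and N9 pair to the ring's remaining atoms, C8 on one side and N2 on the other.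

What becomes of that pair? N6 and N9 leave as dinitrogen, and N9-N6 is drawn there as a triple bond.

What does the remainder of the ring look like in the other product? It is an open chain of C8, N5 and N2. C8-N5 is drawn as a triple bond, N5 carries a formal positive charge, and N2 carries a formal negative charge. Each of these three atoms has two neighbours: C8 the carbonyl carbon and N5, N5 the atoms C8 and N2, N2 the atom N5 and a phenyl carbon. The two formal charges stand on adjacent atoms, and the molecule as drawn is neutral overall.

Barriers are told in electronic energy, at B3LYP-D3(BJ)/def2-SVP; every structure stays as optimised in the gas phase; a solvent model changes the energy alone; each barrier stands above the reactant at its lowest located minimum. This step's barrier stands at 35.1 kcal/mol in the gas phase and at 36.8 kcal/mol in a conductor-like polarizable continuum model of toluene, and the shift is +1.7 kcal/mol. Among the steps counted for the class, 274 in all, the same change of medium shifts the barrier by +1.7 kcal/mol in the median, and by +0.6 kcal/mol to +2.0 kcal/mol in eight of ten; this step belongs to those counted and lies within that span. Should a further step of the class come up, the barrier in the gas phase plus 1.7 kcal/mol serves as the estimate of the one in the conductor-like model of toluene, the margin being 1.1 kcal/mol, the span's greatest distance from the median; that margin is on the change of medium alone; at 1.1 kcal/mol the margin is over half of the median's 1.7 kcal/mol: the rule says which way the barrier shifts rather than how far. For the step at hand, 35.1 kcal/mol plus 1.7 kcal/mol gives 36.8 kcal/mol, the very value computed in the conductor-like model of toluene, to the tenth; without the 1.7 kcal/mol of the rule the gap is 1.7 kcal/mol.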